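The forecaster thought at once of a four-centre shift when it saw `C[O:8][C:2](=O)[NH:9][CH2:3]O` going to `C[O:8][CH2:3]O` and `O=[C:2]=[NH:9]`. As drawn, C3-O8 forms, while C3-N9 and C2-O8 break, and the reacting atoms C2, O8, C3 and N9 make a ring of four atoms at the saddle point. The forecaster reasoned that so small a ring would give the reorganising electrons poor orbital alignment. It reasoned that the shift of an oxygen across such a frame should be costly. Two things were expected to soften the cost. The lone pair on the nitrogen could push toward the carbonyl carbon as the methoxy oxygen leaves. The lone pair of the hydroxyl oxygen could steady a positive charge growing on the methylene carbon. The forecaster judged that the carbamate carbon-oxygen bond would still be hard to break, and it expected a climb above that of pericyclic fragmentations through wider rings. For the geometry, the forecaster expected the bond from the methylene carbon to nitrogen to be stretched yet still present, since it thought that charge on that carbon would be tolerated. The forecaster pictured the new bond to oxygen as tighter than a first contact, because it thought the oxygen would be partly bonded to both carbons. With making and breaking both expected around midway, the forecaster concluded that the saddle point should be central.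

What has to be known first is where the atoms stand at the saddle point. For the new bond, the optimised structure has C3-O8 measuring 2.16 Å at the transition state, against C3-O8 measuring 1.40 Å at the product end of the path. The blind forecast of 1.95 Å for C3-O8 at the transition state came out 0.21 Å too short. What of the bond that gives way? It starts as C3-N9 measuring 1.45 Å at the reactant end of the path, and the saddle point shows C3-N9 measuring 2.38 Å at the transition state. On this distance, the forecast of 2.05 Å for C3-N9 came out 0.33 Å too short. The third bond of the ring goes from C2-O8 measuring 1.36 Å at the reactant end of the path to C2-O8 measuring 1.49 Å at the transition state.

Is this stationary point a true saddle point, and what moves in it? The frequency analysis yields a single imaginary frequency of 469i cm-1, and C3-O8 makes up 77% of the stretching of the three forming and breaking bonds in the imaginary mode.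

How high does it lie? A convention is needed before any energy: energies are given in electronic energy at B3LYP-D3(BJ)/def2-SVP in the gas phase, unless something else is named, and a barrier is counted from the minimum at the reactant end of the path. The climb comes out as a barrier of 81.0 kcal/mol in electronic energy above the minimum at the reactant end of the path at B3LYP-D3(BJ)/def2-SVP in the gas phase. The blind forecast of 40.0 kcal/mol for the barrier in electronic energy above the minimum at the reactant end of the path at B3LYP-D3(BJ)/def2-SVP in the gas phase came out 41.0 kcal/mol too low. The far end of the path is reached with a reaction energy of 24.4 kcal/mol in electronic energy between the minima at the two ends of the path at B3LYP-D3(BJ)/def2-SVP in the gas phase.

How far has each bond come at the top? Distances alone leave that open, and another measure is called in: the bond orders are of Wiberg's kind, in the IAO basis and the charges are IAO charges. By that measure C3-N9 has covered 76% of the way to its product bond order at the transition state, whereas C3-O8 has covered 25% of the way to its product bond order. For the carbamate bond, C2-O8 has covered 25% of the way to its product bond order. Against the guess that making and breaking would both be around midway, C3-N9 has come further, and C3-O8 and C2-O8 less far. The calculation also finds that on average the three forming and breaking bonds stand at 42% of their change in bond order. Concerning the place of the saddle point on the path, the blind forecast that the transition state would be central holds: the transition state is central.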